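Start with the bonds in `CC(C)C=[C:6]=[O:1].C[C:9](F)=[C:8]=O>>CC(C)/C=[C:6]1/[O:1][C:8](=O)[C@@:9]1(C)F`: what has to be made, and what has to be undone? C9-C6 forms and C8-O1 forms, and these two new bonds join one molecule to the other. What pays for them? C9-C8 drops to a single bond, and C6-O1 drops to a single bond. No bond breaks outright, as each of those atom pairs stays joined.

Where do these atoms come from? On the left you have `CC(C)C=[C:6]=[O:1]`, a ketene with an isopropyl group on its terminal carbon; C6 is its central carbon, doubly bonded to O1. Beside it stands `C[C:9](F)=[C:8]=O`, also a ketene: C8 is its central carbon, and its terminal carbon C9 carries a methyl group and a fluorine.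

Now trace those atoms into `CC(C)/C=[C:6]1/[O:1][C:8](=O)[C@@:9]1(C)F`. What ring do you get? Walk round it: C6, O1, C8, C9 and back to C6, which makes a four-membered ring, a lactone. O1 now links C6 to C8. C9 now has four single bonds, to the methyl group, the fluorine, C6 and C8, and it is drawn as a stereocentre with one configuration. Which double bond does each ketene keep? The isopropyl ketene gives up its carbon-oxygen double bond and keeps its carbon-carbon one, which now stands outside the ring at C6. The fluoro ketene does the reverse: it gives up its carbon-carbon double bond and keeps its carbon-oxygen one, so C8 ends as the carbonyl carbon of the lactone.

Each number in a solvent rests on single points at the gas-phase geometries, in electronic energy at B3LYP-D3(BJ)/def2-SVP, and is set against the gas phase; the barrier is counted from the complex of the two partners; up to 0.5 kcal/mol counts as about the same. For this pair of ketenes, the calculation gives a barrier of 21.5 kcal/mol in the gas phase. The fluorine stays bonded to C9 in the product. For acetonitrile, the conductor-like model lowers the barrier by 0.9 kcal/mol; SMD lowers it by 1.0 kcal/mol. The isopropyl group stays on the carbon next to C6 in the product. For toluene, the conductor-like model lowers the barrier by 0.5 kcal/mol; SMD lowers it by 0.5 kcal/mol: both count as about the same as in the gas phase. Acetonitrile and toluene leave the barrier about where the other does, 0.4 kcal/mol apart, both in the conductor-like model. Charges are IAO charges. The labelled atoms are C6 and O1 of the isopropyl ketene and C8 and C9 of the fluoro ketene: C9-C6 and C8-O1 form, while C9-C8 and C6-O1 each drop to a single bond. At the transition state the labelled atoms bear 0.19 e more charge, signs aside, than at the reactant end of the path. In every 100 steps computed alike whose labelled atoms bear over 0.10 e more charge, signs aside, at the transition state, acetonitrile in the conductor-like model lowers the barrier in 64, raises it in 16 and leaves it about the same in 20: this step belongs to the 64 with the lower barrier; in SMD acetonitrile lowers this step's barrier.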